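`CC1[N:4]2[C:9](C)=[CH:6][C:2]12O`

The step has one bond to break, C2-N4, and the three bonds around it have to be redrawn. In the reactant `CC1[N:4]2[C:9](C)=[CH:6][C:2]12O`, N4 is bonded to C2, to C9 and to the methyl-bearing carbon, and this carbon is itself bonded to C2, so N4 is shared by a three-membered ring and a four-membered ring that meet along C2-N4. C2 carries the hydroxyl group and C9 a methyl group. When C2-N4 breaks, the two small rings open into one five-membered ring. In the same step C9-N4 rises to a double bond, C9-C6 drops to a single bond, and C2-C6 rises to a double bond. The product is `CC1[N:4]=[C:9](C)[CH:6]=[C:2]1O`, in which N4 keeps only two neighbours and the hydroxyl group stands on a doubly bonded carbon. At the saddle point the reacting atoms C2 and N4 form a ring of three atoms with the bridging carbon. All stationary points were optimised at B3LYP-D3(BJ)/def2-SVP in the gas phase; every other level enters as a single point on those structures. Two questions are open. How high is the barrier for the opening of the bicycle? How much does the number move when the level is changed? For the energies one convention is needed: what follows is electronic energy at B3LYP-D3(BJ)/def2-SVP in the gas phase wherever nothing else is named, with each barrier counted from the minimum at the reactant end of the path. For the climb the calculation gives a barrier in electronic energy above the minimum at the reactant end of the path at B3LYP-D3(BJ)/def2-SVP in the gas phase that comes to 9.5 kcal/mol. For the way to the product it gives a reaction energy of -59.5 kcal/mol in electronic energy between the minima at the two ends of the path at B3LYP-D3(BJ)/def2-SVP in the gas phase. What does the dispersion term contribute to the barrier? With the term left out, the calculation gives a barrier in electronic energy above the minimum at the reactant end of the path at B3LYP/def2-SVP//B3LYP-D3(BJ)/def2-SVP in the gas phase that comes to 9.5 kcal/mol. Put as a shift, at B3LYP-D3(BJ)/def2-SVP, in electronic energy, the D3(BJ) dispersion term moves the barrier, counted from the minimum at the reactant end of the path, by 0.0 kcal/mol, which counts as about the same. The reaction energy then comes out as a reaction energy of -58.9 kcal/mol in electronic energy between the minima at the two ends of the path at B3LYP/def2-SVP//B3LYP-D3(BJ)/def2-SVP in the gas phase. Next in line is M06-2X/def2-TZVP, for which the calculation gives a barrier in electronic energy above the minimum at the reactant end of the path at M06-2X/def2-TZVP//B3LYP-D3(BJ)/def2-SVP in the gas phase that comes to 13.8 kcal/mol. Against the starting value, in electronic energy in the gas phase, the change from B3LYP-D3(BJ)/def2-SVP to M06-2X/def2-TZVP//B3LYP-D3(BJ)/def2-SVP raises the barrier, counted from the minimum at the reactant end of the path, by 4.3 kcal/mol. The same single points yield a reaction energy of -54.1 kcal/mol in electronic energy between the minima at the two ends of the path at M06-2X/def2-TZVP//B3LYP-D3(BJ)/def2-SVP in the gas phase. There remains ωB97M-V/def2-TZVP, for which the calculation gives a barrier in electronic energy above the minimum at the reactant end of the path at ωB97M-V/def2-TZVP//B3LYP-D3(BJ)/def2-SVP in the gas phase that comes to 11.7 kcal/mol. The two ends of the path are linked there by a reaction energy of -55.7 kcal/mol in electronic energy between the minima at the two ends of the path at ωB97M-V/def2-TZVP//B3LYP-D3(BJ)/def2-SVP in the gas phase. As for the barrier, in electronic energy in the gas phase, the change from B3LYP-D3(BJ)/def2-SVP to ωB97M-V/def2-TZVP//B3LYP-D3(BJ)/def2-SVP raises the barrier, counted from the minimum at the reactant end of the path, by 2.2 kcal/mol.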